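The forecaster could see the two drawn structures, the list of bonds that change, and the method and medium that were to be used. It could see no energy, no distance and no bond order from the calculation. The open chain is `C[C-:5]=[N+:3]=[CH:7][N:8]=[C:9](C)C`, and the ring it closes to is `C[C:5]1=[N:3][CH:7]=[N:8][C:9]1(C)C`.

What the drawings show is plain enough. Five atoms run in a row: C5, N3, C7, N8 and C9. C5 carries a formal negative charge and a methyl group, N3 carries a formal positive charge, and C9 is the carbon of an imine and bears two methyl groups. The step joins the two ends of the chain, so that C9-C5 forms and a ring of five atoms closes. No bond breaks as drawn. In the product no atom bears a formal charge, C7-N3 has dropped to a single bond, C7-N8 has risen to a double bond, and C9 has four single bonds.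

From these structures the forecaster reasoned that the closure should be easy. It thought that the negatively charged end of the chain would be drawn toward the imine carbon, and that this polarity would ease the step. The forecaster also assumed that the two methyl groups at C9 and the methyl group at C5 would work against closure, and that bending the chain into a ring would cost some energy. Weighing these, it expected a low barrier. The forecaster further argued that trading a charge-separated chain for a neutral ring would release much energy. A transition state of that kind should come early, it reasoned, with the new bond only starting to form. The forecaster pictured a structure that would still look like a bent chain, and it guessed the C9-C5 separation accordingly.

Now to the calculation, geometry first. The saddle point has a single imaginary frequency of 264i cm-1, and it shows a C9-C5 distance of 2.66 Å at the transition state. For reference, the closed ring has a C9-C5 distance of 1.53 Å at the product end of the path. How far the electrons have moved is a matter of bond orders and charges, and here charges are IAO charges and bond orders are Wiberg bond orders in the IAO basis, at B3LYP-D3(BJ)/def2-SVP. The calculation gives a bond order of 0.24 for C9-C5 at the transition state, and C9-C5 has made 19% of its change in bond order. Around the chain it gives a bond order of 1.53 for C9-N8, a bond order of 1.43 for C7-N8 and a bond order of 1.35 for C7-N3. As for the course of these changes, along the path the bonds change in one stage. The charges at the two ends can be read at both points of the path. The calculation finds C5 with a charge of -0.05 e at the reactant end of the path and C9 with a charge of 0.18 e. At the saddle point it finds C5 with a charge of -0.02 e at the transition state and C9 with a charge of 0.15 e.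

The energies need a convention: barriers are counted from the minimum at the reactant end of the path; unless something else is named they are given in electronic energy, in the gas phase, at ωB97M-V/def2-TZVP//B3LYP-D3(BJ)/def2-SVP. The calculation gives a 9.3 kcal/mol barrier in electronic energy above the minimum at the reactant end of the path at ωB97M-V/def2-TZVP//B3LYP-D3(BJ)/def2-SVP in the gas phase. For the whole step it gives a reaction energy of -57.8 kcal/mol in electronic energy between the minima at the two ends of the path at ωB97M-V/def2-TZVP//B3LYP-D3(BJ)/def2-SVP in the gas phase.

The verdicts can be taken item by item. On the height of the barrier, the blind forecast of 10.0 kcal/mol for the barrier in electronic energy above the minimum at the reactant end of the path at ωB97M-V/def2-TZVP//B3LYP-D3(BJ)/def2-SVP in the gas phase came out 0.7 kcal/mol too high, which counts as a hit. On the position of the saddle point along the path, the blind forecast that the transition state would be early holds: the saddle point is early. On the length of the forming bond, the blind forecast of 2.25 Å for C9-C5 at the transition state came out 0.41 Å too short.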